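What can be read off `CO[C:1]([CH:8]=[CH2:4])=[CH2:7].CC(=O)OC[CH:3]=[O:9]>>CO[C:1]1=[CH:8][CH2:4][C@@H:3](COC(C)=O)[O:9][CH2:7]1` before anything is assumed? A methoxy group sits on C1, which is bonded to the methylene end C7 and to C8, and C8 carries the methylene end C4. In the other molecule the acetoxymethyl group sits on C3, the aldehyde carbon, and C3 is double-bonded to O9. As drawn, C4-C3 forms and C7-O9 forms, so a six-membered ring closes. C3-O9, C4-C8 and C1-C7 each drop to a single bond, while C8-C1 rises to a double bond.

As drawn, from left to right, this step is a hetero-Diels-Alder reaction of a diene with a heterodienophile.

What could the structures alone promise? The forecaster reasoned that the methoxy group would push electron density into the diene. It argued that the acetoxymethyl chain would help only slightly. The forecaster judged that the aldehyde would stay a sluggish dienophile. It thought the height of the barrier would come from that sluggishness. The forecaster expected the exchange of a carbonyl pi bond and an alkene pi bond for two sigma bonds to release a moderate amount of energy. It reasoned that the strong carbonyl pi bond would shrink the gain. It thought lost conjugation in the enol ether would shrink it further, but that premise is mistaken: the product is still an enol ether, and only the diene conjugation is lost.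

Before any number can mean anything, its terms have to be fixed: the level is ωB97M-V/def2-TZVP//B3LYP-D3(BJ)/def2-SVP in the gas phase, the energies are given in electronic energy and a barrier is counted from the separated molecules, unless something else is named. On those terms the calculation arrives at a 29.8 kcal/mol barrier at ωB97M-V/def2-TZVP//B3LYP-D3(BJ)/def2-SVP in the gas phase, in electronic energy, above the separated molecules. The blind forecast of 26.0 kcal/mol for the barrier in electronic energy above the separated molecules at ωB97M-V/def2-TZVP//B3LYP-D3(BJ)/def2-SVP in the gas phase turned out 3.8 kcal/mol too low.

But is bare electronic energy enough? Zero-point energy is the vibrational energy that a molecule keeps even in its lowest vibrational state. With it included, the count comes to a 32.1 kcal/mol barrier at ωB97M-V/def2-TZVP//B3LYP-D3(BJ)/def2-SVP in the gas phase, in electronic energy with zero-point energy, above the separated molecules. What of heat? The calculation places a 31.1 kcal/mol barrier at ωB97M-V/def2-TZVP//B3LYP-D3(BJ)/def2-SVP in the gas phase, in enthalpy, above the separated molecules. And free energy? Harmonic vibrations yield a 46.0 kcal/mol barrier at ωB97M-V/def2-TZVP//B3LYP-D3(BJ)/def2-SVP in the gas phase, in free energy (harmonic, 1 atm), above the separated molecules. How much hangs on the low modes? Treated after Grimme, they yield a 46.5 kcal/mol barrier at ωB97M-V/def2-TZVP//B3LYP-D3(BJ)/def2-SVP in the gas phase, in free energy (low modes after Grimme, 1 atm), above the separated molecules. Does the standard state matter? Taken as one mole per litre, it gives a 44.6 kcal/mol barrier at ωB97M-V/def2-TZVP//B3LYP-D3(BJ)/def2-SVP in the gas phase, in free energy (low modes after Grimme, 1 M), above the separated molecules, and the harmonic counterpart is a 44.1 kcal/mol barrier at ωB97M-V/def2-TZVP//B3LYP-D3(BJ)/def2-SVP in the gas phase, in free energy (harmonic, 1 M), above the separated molecules.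

Must the count begin at the separated molecules at all? The two partners also form a complex, which is a zero of its own. Counted from the complex of the two partners the barrier in electronic energy at B3LYP-D3(BJ)/def2-SVP in the gas phase is 6.3 kcal/mol higher than counted from the separated molecules. Keep basis-set superposition in mind: with a double-zeta basis, partners that sit close use each other's basis functions, so the complex and the saddle point both come out a few kcal/mol too low relative to the separated molecules. With that caution noted, what stands above the complex on the original terms? The calculation places a 33.7 kcal/mol barrier at ωB97M-V/def2-TZVP//B3LYP-D3(BJ)/def2-SVP in the gas phase, in electronic energy, above the complex of the two partners. In free energy the same zero carries a 37.1 kcal/mol barrier at ωB97M-V/def2-TZVP//B3LYP-D3(BJ)/def2-SVP in the gas phase, in free energy (low modes after Grimme, 1 atm), above the complex of the two partners.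

Where does the step lead? The step has a -27.4 kcal/mol reaction energy at ωB97M-V/def2-TZVP//B3LYP-D3(BJ)/def2-SVP in the gas phase, in electronic energy, between the separate, relaxed molecules of the two sides. The blind forecast of -21.0 kcal/mol for the reaction energy in electronic energy between the separate, relaxed molecules of the two sides at ωB97M-V/def2-TZVP//B3LYP-D3(BJ)/def2-SVP in the gas phase turned out 6.4 kcal/mol too high. The path has a -19.1 kcal/mol reaction energy at ωB97M-V/def2-TZVP//B3LYP-D3(BJ)/def2-SVP in the gas phase, in electronic energy, between the minima at the two ends of the path. The same path shows a -18.1 kcal/mol reaction energy at B3LYP-D3(BJ)/def2-SVP in the gas phase, in electronic energy, between the minima at the two ends of the path. The transition state computed for this step is the exo one.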